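Which bonds have to be made and broken, atom label by atom label, can be read from the drawing: `C[N:1](N[C:8](O)=[O:7])[CH:5]=O>>C[N:1]1N[C:8]1(O)[O:7][CH:5]=O`. What changes in this step is this: a carbon-nitrogen bond forms, a carbon-oxygen bond forms, a carbon-nitrogen bond breaks and a carbon-oxygen double bond becomes a single bond; the class of this step holds steps that start from one molecule, taken from two public data sets and computed anew, that share one pattern of such changes with it. Membership goes by the changing bonds and by which of them share an atom, not by what else the molecule bears; the largest member has 9 non-hydrogen atoms.

The reactant is a single open-chain molecule built on two linked nitrogens. N1 carries a methyl group and a formyl group, whose carbon is C5, with one hydrogen and a doubly bonded oxygen that has no label. The other nitrogen carries one hydrogen and is joined to C8, the carbon of an acid group. C8 bears a hydroxyl group and the doubly bonded O7. On the bench drawing, the four reacting atoms sit in two bonded pairs, N1 to C5 on one branch and C8 to O7 on the other. N1-C5 breaks. N1-C8 forms, between two atoms that the other nitrogen keeps apart in the reactant. C5-O7 forms, and C8-O7 drops to a single bond. At the saddle point the reacting atoms N1, C8, O7 and C5 make up a ring of four atoms.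

The product has a new three-membered ring of N1, C8 and the other nitrogen. In it C8 bears the hydroxyl group and O7, and O7 carries the formyl group as a formate ester.

In this class one molecule passes through the saddle point; its barriers here are measured from the minimum at the reactant end of the path, at B3LYP-D3(BJ)/def2-SVP, gas phase, on that level's own geometries and harmonic frequencies. Zero-point energy is what a molecule's vibrations keep at absolute zero; a barrier takes in its change from starting point to saddle point. A correction of -1.8 kcal/mol leads from this step's barrier of 82.6 kcal/mol in electronic energy to 80.8 kcal/mol with zero-point energy. Four in five of 104 counted steps of the class show a correction from -3.2 kcal/mol to -0.8 kcal/mol, median -1.8 kcal/mol; this step's correction lies inside that range. A margin of 1.4 kcal/mol around the electronic barrier less 1.8 kcal/mol took in at least four in five of these steps: keep it for a further step. Here: 80.8 kcal/mol with the median correction, 80.8 kcal/mol by the calculation: 0.0 kcal/mol apart, inside the margin.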